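The 4-pyridyl member: `[CH:7]#[N+:8][S-:6].C[C:4](C)=[CH:9]c1ccncc1>>C[C:4]1(C)[S:6][N:8]=[CH:7][C@@H:9]1c1ccncc1`. The oxazol-2-yl member: `[CH:7]#[N+:8][S-:6].C[C:4](C)=[CH:9]c1ncco1>>C[C:4]1(C)[S:6][N:8]=[CH:7][C@@H:9]1c1ncco1`.

As drawn, from left to right, either reaction is a 1,3-dipolar cycloaddition of a nitrile sulfide to an alkene.

One change between the two: the ring on C9, a 4-pyridyl group in the 4-pyridyl member and an oxazol-2-yl group in the oxazol-2-yl member. The pyridine ring has six atoms and is attached through the carbon opposite its nitrogen. The oxazole ring has five atoms and is attached through the carbon between its oxygen and its nitrogen. Either way, the group sits directly on an atom that gains a bond. The nitrile sulfide is the same molecule in both reactions: C7 carries one hydrogen and a triple bond to N8, N8 has a formal positive charge, and S6 on N8 has a formal negative charge. In each alkene, C4 carries two methyl groups, and C9 carries one hydrogen plus the ring. Two bonds form: C7-C9 and S6-C4. C7-N8 drops to a double bond and C9-C4 drops to a single bond. No bond is drawn as breaking. Each product is a five-membered ring with one sulfur, one nitrogen and three carbons. Going round it: C4, S6, N8, C7, C9. The ring group stays on C9, a stereocentre as drawn.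

At 1.0 kcal/mol or less a gap counts as too close to call; the geometries come from B3LYP-D3(BJ)/def2-SVP for both levels; the numbers compared are electronic energies in the gas phase; for either member a barrier is the height above the separated molecules.

The 4-pyridyl member comes to a barrier of 5.2 kcal/mol at B3LYP-D3(BJ)/def2-SVP, the oxazol-2-yl member to one of 7.1 kcal/mol: the 4-pyridyl member has the lower one, by 1.9 kcal/mol.

At B3LYP-D3(BJ)/def2-TZVP, the 4-pyridyl member has a barrier of 7.9 kcal/mol and the oxazol-2-yl member one of 9.5 kcal/mol: the 4-pyridyl member has the lower one, by 1.6 kcal/mol.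

From B3LYP-D3(BJ)/def2-SVP to B3LYP-D3(BJ)/def2-TZVP the 4-pyridyl member's barrier moves by +2.7 kcal/mol and the oxazol-2-yl member's by +2.4 kcal/mol; the gap, the oxazol-2-yl member's barrier less the 4-pyridyl member's, goes from +1.9 kcal/mol to +1.6 kcal/mol: a move of 0.3 kcal/mol.

For the 522 pairs counted in this class, which 364 reactions make up, by size, the median move is 2.7 kcal/mol for a barrier and 0.4 kcal/mol for a gap, and eight gaps of ten move by 0.8 kcal/mol or less; counted over the 284 pairs whose gap is called at B3LYP-D3(BJ)/def2-SVP: the same order at B3LYP-D3(BJ)/def2-TZVP in 254, the other order in none, too close to call in 30; the count holds this pair too.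

As for a further pair of this class, carry the gap over from B3LYP-D3(BJ)/def2-SVP to B3LYP-D3(BJ)/def2-TZVP unchanged and allow 0.8 kcal/mol, which covers eight cases of ten; a barrier by itself moves by 2.7 kcal/mol in the median, at least twice as far as a gap (0.4 kcal/mol); how true either level is lies outside these numbers.

Here the gap moves by 0.3 kcal/mol and so lies within the 0.8 kcal/mol that eight of ten keep; the 4-pyridyl member has the lower barrier at B3LYP-D3(BJ)/def2-SVP and at B3LYP-D3(BJ)/def2-TZVP alike: the order holds.

How often such an estimate holds was counted on some computed cases of the class; for further cases it may hold less often.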